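`CO[C:2]1=[CH:10][C@H:8]2[O:9][C:4](=O)[C@@H:3]1[C:5](C)=[C:1]2C(F)(F)F>>CO[c:2]1[cH:10][cH:8][c:1](C(F)(F)F)[c:5](C)[cH:3]1.O=[C:4]=[O:9]`

`CO[C:2]1=[CH:10][C@@H:8]2[O:9][C:4](=O)[C@H:3]1[C:5](C)=[C:1]2OC>>CO[c:2]1[cH:10][cH:8][c:1](OC)[c:5](C)[cH:3]1.O=[C:4]=[O:9]`

The two reactions shown share their class: either one, taken from left to right as drawn, is a retro-Diels-Alder loss of carbon dioxide from the bicyclic adduct of a 2-pyrone and an alkyne.

The trifluoromethyl member carries a trifluoromethyl group on C1 where the methoxy member carries a methoxy group. On the left-hand side of each reaction stands one bicyclic molecule with C3 and C8 as bridgeheads, joined by three bridges of two atoms: C2 and C10, doubly bonded; C5 and C1, doubly bonded; and C4 and O9, with a carbonyl at C4. On the right-hand side stand two molecules: carbon dioxide, made up of C4, O9 and the carbonyl oxygen, and a substituted benzene whose ring holds C2, C10, C8, C1, C5 and C3. Two bonds are gone from the right-hand side: C3-C4 and C8-O9. No pair of atoms unbonded on the left is bonded on the right. O9-C4 rises to a double bond. C3-C2, C3-C5, C10-C8 and C8-C1 gain double-bond character as bonds of the benzene ring, and C2-C10 and C5-C1, drawn double on the left, are bonds of that same ring on the right. The changed group sits on C1 on both sides. On the left, C1 is an end of C5-C1 and C8-C1 and stands next to C8, an end of the broken C8-O9; it is two bonds from C3. On the right, the group stands on the benzene ring with C8 and C5 as the neighbours of C1 and with C2 opposite.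

One definition serves both members: right-hand side less left-hand side, taken between the separate, relaxed molecules of the two sides; neither the kind of energy nor the level changes: each number is an electronic reaction energy at B3LYP-D3(BJ)/def2-SVP; lower means further towards the negative; at 1.0 kcal/mol or less apart, two reaction energies are too close to call; structures are not part of the comparison: reactants and products are the gas-phase ones in both media.

The trifluoromethyl member has a reaction energy of -44.5 kcal/mol in the gas phase, the methoxy member one of -45.6 kcal/mol, so that the methoxy member lies 1.1 kcal/mol lower.

Taken in a conductor-like polarizable continuum model of acetonitrile, the reaction energy is -41.6 kcal/mol in the trifluoromethyl member's case and -42.8 kcal/mol in the methoxy member's: a difference of 1.2 kcal/mol, and the methoxy member lies lower.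

The difference, the methoxy member's reaction energy less the trifluoromethyl member's, is itself a reaction energy: that of a formal exchange, the methoxy member's reaction run forwards and the trifluoromethyl member's run backwards.

On going from the gas phase to the conductor-like model of acetonitrile the reaction energy of the trifluoromethyl member shifts by +2.9 kcal/mol, the one of the methoxy member by +2.8 kcal/mol; that takes the difference from -1.1 kcal/mol to -1.2 kcal/mol: a change of 0.1 kcal/mol.

For 326 pairs from 245 reactions of the class, one reaction energy shifts by 3.1 kcal/mol and a pair's difference by 0.3 kcal/mol (median sizes); in eight pairs out of ten the difference changes by 0.5 kcal/mol at most; a lower member can be named in the gas phase in 247 pairs: in the conductor-like model of acetonitrile the same member is lower in 234, the other in none, and the call is too close in 13; this pair is part of that count.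

If a further pair from the class is to be judged, the difference in the gas phase serves as the estimate in the conductor-like model of acetonitrile, to within 0.5 kcal/mol eight times out of ten; the ranking is kept in 234 of 247 ranked pairs; for a single reaction energy the median shift is 3.1 kcal/mol, two times the difference's 0.3 kcal/mol or more; the 0.5 kcal/mol reflects how the differences scatter, not how accurate the continuum model is.

The rule, applied to this pair, misses by 0.1 kcal/mol, within the 0.5 kcal/mol allowed; the methoxy member stays the lower member, in the gas phase and in the conductor-like model of acetonitrile.

How often such an estimate holds was counted on some computed cases of the class; for further cases it may hold less often.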